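I start with the drawing: `N#CC[N:4]=[N+:1]=[N-:2].COC(=O)OC[C:3]#[CH:5]>>COC(=O)OC[c:3]1[n:2][n:1][n:4](CC#N)[cH:5]1`. N4 is the azide nitrogen that carries a methylene, and that methylene bears the cyano group. N1 stands in the middle of the azide and N2 at its end. On the alkyne, C5 is the terminal carbon and bears a hydrogen. C3 bears a methylene linked to the carbonate group. I pair the ends: N4-C5 forms and N2-C3 forms. The drawn product holds a ring of five atoms. The step drawn here, read from left to right, is a 1,3-dipolar cycloaddition of an azide to an alkyne.

How high is the climb? From which zero do I count it? How far does the number move with the level of theory, and how far with the medium? Where does the step end?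

I fix my terms now: energies are given in electronic energy at ωB97M-V/def2-TZVP//B3LYP-D3(BJ)/def2-SVP in the gas phase and a barrier is counted from the separated molecules, unless something else is named. In the calculation, the step faces a 17.2 kcal/mol barrier above the separated molecules, in electronic energy at ωB97M-V/def2-TZVP//B3LYP-D3(BJ)/def2-SVP in the gas phase.

Now the zero. The two molecules also form a complex at the reactant end of the path. I count from that complex next. From there the calculation has a 25.3 kcal/mol barrier above the complex of the two partners, in electronic energy at ωB97M-V/def2-TZVP//B3LYP-D3(BJ)/def2-SVP in the gas phase. Counted from the complex of the two partners the barrier in electronic energy at B3LYP-D3(BJ)/def2-SVP in the gas phase is 11.1 kcal/mol higher than counted from the separated molecules. The depth of the complex is no sharp number here: in a double-zeta basis close partners borrow each other's basis functions, and that lowers both the complex and the transition state by a few kcal/mol against the separated molecules.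

Now I turn to the level of theory. With the saddle point and the minima on both sides kept as optimised at B3LYP-D3(BJ)/def2-SVP, the barrier in electronic energy above the separated molecules in the gas phase comes to 11.6 kcal/mol at B3LYP-D3(BJ)/def2-SVP, 17.3 kcal/mol at M06-2X/6-311+G(d,p), 17.1 kcal/mol at ωB97X-D/6-311+G(d,p), 15.6 kcal/mol at ωB97X-D/def2-SVP and 17.2 kcal/mol at ωB97M-V/def2-TZVP. I set each against the level of the geometry. To start, in electronic energy in the gas phase, the change from B3LYP-D3(BJ)/def2-SVP to M06-2X/6-311+G(d,p)//B3LYP-D3(BJ)/def2-SVP raises the barrier, counted from the separated molecules, by 5.7 kcal/mol. Next, in electronic energy in the gas phase, the change from B3LYP-D3(BJ)/def2-SVP to ωB97X-D/6-311+G(d,p)//B3LYP-D3(BJ)/def2-SVP raises the barrier, counted from the separated molecules, by 5.5 kcal/mol. Then, in electronic energy in the gas phase, the change from B3LYP-D3(BJ)/def2-SVP to ωB97X-D/def2-SVP//B3LYP-D3(BJ)/def2-SVP raises the barrier, counted from the separated molecules, by 4.0 kcal/mol.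

Last comes the medium. I take one solvent with its two continuum models. Going from the gas phase to a conductor-like polarizable continuum model of acetonitrile at B3LYP-D3(BJ)/def2-SVP, in electronic energy, raises the barrier, counted from the separated molecules, by 1.6 kcal/mol. With the second model, going from the gas phase to the SMD (solvation model based on density) continuum model of acetonitrile at B3LYP-D3(BJ)/def2-SVP, in electronic energy, moves the barrier, counted from the separated molecules, by 0.4 kcal/mol: the two values count as about the same. I turn to the other solvent. Going from the gas phase to a conductor-like polarizable continuum model of toluene at B3LYP-D3(BJ)/def2-SVP, in electronic energy, moves the barrier, counted from the separated molecules, by 0.9 kcal/mol: the two values count as about the same. With its second model, going from the gas phase to the SMD (solvation model based on density) continuum model of toluene at B3LYP-D3(BJ)/def2-SVP, in electronic energy, moves the barrier, counted from the separated molecules, by 0.5 kcal/mol: the two values count as about the same.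

Where does the step lead? The step has a -65.0 kcal/mol reaction energy between the minima at the two ends of the path, in electronic energy at B3LYP-D3(BJ)/def2-SVP in the gas phase. The path carries a -67.3 kcal/mol reaction energy between the minima at the two ends of the path, in electronic energy at ωB97M-V/def2-TZVP//B3LYP-D3(BJ)/def2-SVP in the gas phase.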